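Good morning, everyone. Take this reaction and start with the left-hand structure: `CC(=O)c1ccc([N+:5]([CH-:9][CH:2]=[CH2:6])=[CH2:8])cc1>>CC(=O)c1ccc([N:5]2[CH:9]=[CH:2][CH2:6][CH2:8]2)cc1`. You see N5 in the middle of it, with a formal positive charge and three neighbours. One neighbour is a benzene ring that carries an acetyl group opposite to N5. The second is C8, a methylene end joined to N5 by a double bond. The third is C9, a carbon with one hydrogen and a formal negative charge. Walk on from C9 and you reach C2, which also has one hydrogen, and C2 is joined by a double bond to C6, a second methylene end. The acetyl group sits on the benzene ring and on none of the labelled atoms.

Now turn to the right-hand structure. It holds a ring of five atoms. Go round that ring and you meet N5, C9, C2, C6 and C8, and you will find that the formal charges are gone. One bond forms, C8-C6, and it closes the ring. C9-C2 rises to a double bond. C2-C6 drops to a single bond. N5-C8 drops to a single bond.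

The step drawn here, read from left to right, is a 1,5-electrocyclisation of a C-vinyl azomethine ylide.

The path has a single stage.

For the energies, keep this in mind: what follows is electronic energy at B3LYP-D3(BJ)/def2-SVP in the gas phase wherever nothing else is named, with each barrier counted from the minimum at the reactant end of the path. For the bonds, the charges are IAO charges and the bond orders are of Wiberg's kind, in the IAO basis.

Where does the transition state lie? The transition state lies at 34% of the stretch of the path in which the bonds change. And how far has the bond change come there? Judged by how far the bond change has come at the transition state, 30% (under 40% early, over 60% late), the transition state is early; the per cent of the stretch says where it lies on the way, which is another measure.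

How high is that transition state? The calculation gives a barrier in electronic energy above the minimum at the reactant end of the path at B3LYP-D3(BJ)/def2-SVP in the gas phase that comes to 8.3 kcal/mol. Beside it stands a barrier in electronic energy above the minimum at the reactant end of the path at ωB97M-V/def2-TZVP//B3LYP-D3(BJ)/def2-SVP in the gas phase that comes to 7.9 kcal/mol.

Now keep your eye on the new bond between the two methylene ends. At what point of the stretch is C8-C6 half changed? C8-C6 is half changed at 48% of the stretch of the path in which the bonds change. Stay with C8 and C6 for the next look: 50% into the stretch of the path in which the bonds change, the electronic energy at B3LYP-D3(BJ)/def2-SVP in the gas phase stands at 5.9 kcal/mol above the minimum at the reactant end of the path; C8-C6 is 2.33 Å long (bond order 0.61). Look again at C8-C6: 97% into that stretch the energy stands at -28.6 kcal/mol; C8-C6 is 1.78 Å long (bond order 0.95).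

At 97% of that stretch the path is not yet at its end: the energy there lies 17.2 kcal/mol above the minimum at the product end of the path. For the whole step the calculation finds a reaction energy of -45.8 kcal/mol in electronic energy between the minima at the two ends of the path at B3LYP-D3(BJ)/def2-SVP in the gas phase.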